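On the board we have `C[C:8]1=[C:7](c2cccc(Cl)c2)[CH2:3][C:6](=O)[O:9][CH2:4]1>>C[C:8]([C:7](c1cccc(Cl)c1)=[CH2:3])=[CH2:4].O=[C:6]=[O:9]`. To the forecaster this would be a six-membered ring that comes apart in one event. The forecaster reasoned that the electrons of the ring would shift into a conjugated diene while C6 and O9 left as carbon dioxide.

The step drawn here, read from left to right, is a retro-hetero-Diels-Alder loss of carbon dioxide from a 3,6-dihydro-2-pyranone to a diene.

Let us read the drawing slowly before we go on. C7 bears the chlorophenyl ring, C8 bears the methyl group, and C6 is the carbonyl carbon, joined to C3 and to O9. As drawn, C3-C6 and C4-O9 break. C3-C7 and C8-C4 rise to double bonds, C7-C8 drops to a single bond, and O9-C6 rises to a double bond.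

Now we follow the forecaster's thinking on the two breaking bonds. The forecaster reasoned that they would be unequal partners. It judged C4-O9 to be the weaker one, as an alkyl-oxygen ester bond. It argued that stretching this bond should build positive charge on C4. That charge should spread over the allylic unit of C4, C8 and C7, with help from the methyl and aryl groups, and negative charge should sit on the emerging carboxylate. The forecaster expected C3-C6 to be stiffer and to lag. At the saddle point C4-O9 should be stretched noticeably more than C3-C6, and both bonds should be on their way. The forecaster pictured that saddle point roughly midway between ring and fragments. It reasoned that the cost of the barrier would come from new pi bonds only partly formed at that point.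

Now let us turn to the calculation. The saddle point has a single imaginary frequency of 437i cm-1. We start with the carbon-carbon bond. The ring has C3-C6 measuring 1.52 Å at the reactant end of the path, and the optimised saddle point has C3-C6 measuring 1.72 Å at the transition state. The forecast of 2.12 Å for C3-C6 is 0.40 Å longer than the calculated value.

Next comes the carbon-oxygen bond. The ring has C4-O9 measuring 1.43 Å at the reactant end of the path, and the saddle point has C4-O9 measuring 2.25 Å at the transition state. For this distance, the forecast of 2.30 Å for C4-O9 is 0.05 Å longer than the calculated value and counts as a hit.

How far has each bond come on the way to the products? The bond orders are of Wiberg's kind, in the IAO basis and the charges are IAO charges, at B3LYP-D3(BJ)/def2-SVP. The computed structure shows a C3-C6 bond order of 0.66 at the transition state and a C4-O9 bond order of 0.25. C3-C6 has covered 31% of the way to its product bond order, and C4-O9 has covered 73% of the way to its product bond order. The two breaking bonds have made 52% of their change in bond order on average. The blind forecast that the transition state would be central holds: the transition state is central.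

Let us look at the sequence next. Along the path C3-C6 lags behind C4-O9. Along the path the bonds change in one stage. The step has a synchronicity of 0.60 at the transition state. In the motion across the saddle, of the stretching of the two breaking bonds in the imaginary mode, C3-C6 makes up 49%. For the remaining bonds on our drawing, the transition state shows a C3-C7 bond order of 1.23 at the transition state, a C8-C4 bond order of 1.51 and an O9-C6 bond order of 1.51. Next to these stands a C7-C8 bond order of 1.33.

That leaves the height of the climb, the last question on the board. Barriers are counted from the minimum at the reactant end of the path; unless something else is named they are given in electronic energy, in the gas phase, at ωB97M-V/def2-TZVP//B3LYP-D3(BJ)/def2-SVP. In the calculation, the barrier in electronic energy above the minimum at the reactant end of the path in the gas phase, always with the saddle point and the minima on both sides as optimised at B3LYP-D3(BJ)/def2-SVP, comes to 38.0 kcal/mol at B3LYP-D3(BJ)/def2-SVP, 38.4 kcal/mol at B3LYP/6-31G(d), 36.7 kcal/mol at B3LYP-D3(BJ)/6-31G(d), 35.4 kcal/mol at B3LYP-D3(BJ)/def2-TZVP and 44.3 kcal/mol at ωB97M-V/def2-TZVP. The blind forecast of 43.0 kcal/mol for the barrier in electronic energy above the minimum at the reactant end of the path at ωB97M-V/def2-TZVP//B3LYP-D3(BJ)/def2-SVP in the gas phase lies 1.3 kcal/mol under the calculated value and counts as a hit.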